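The bonds to be made and broken, named by their atom labels, are read from the reaction as drawn: `[CH2:5]=[O+:6][O-:2].CC(C)O[CH:4]=[CH2:8]>>CC(C)O[C@H:4]1[CH2:5][O:6][O:2][CH2:8]1`. As drawn, from left to right, this step is a 1,3-dipolar cycloaddition of a carbonyl oxide to an alkene. C5-C4 and O2-C8 form, and no bond is lost outright. C5-O6 drops to a single bond, and C4-C8 drops to a single bond. The carbonyl oxide `[CH2:5]=[O+:6][O-:2]` is an open chain of three atoms: C5 carries two hydrogens and a double bond to O6, O6 carries the formal positive charge, and the terminal O2 carries the formal negative charge. The alkene `CC(C)O[CH:4]=[CH2:8]` is an enol ether with an isopropoxy group and one hydrogen on C4, while C8 is a methylene end. The product `CC(C)O[CH:4]1[CH2:5][O:6][O:2][CH2:8]1` is a saturated five-membered ring of three carbons and two adjacent oxygens, with no formal charges. C4 carries a stereo mark in the reaction as drawn, but it is not a stereocentre, since only the atom labels tell its two ring arms apart. The comparison is of electronic energies in the gas phase; reaction energies are differences between the separate, relaxed molecules of the two sides; the geometries come from B3LYP-D3(BJ)/def2-SVP and stay the same at both levels. At B3LYP/def2-SVP this step's reaction energy is -58.5 kcal/mol; at B3LYP-D3(BJ)/def2-SVP it is -62.4 kcal/mol: the reaction energy shifts by -3.9 kcal/mol. For this class (241 counted steps), the shift has a median of -5.2 kcal/mol, eight of ten from -6.5 kcal/mol to -4.5 kcal/mol; this step is among those counted and lies over that span. As to a further step of the class, the class's rule gives its reaction energy at B3LYP-D3(BJ)/def2-SVP as the one at B3LYP/def2-SVP less 5.2 kcal/mol, with a margin of 1.3 kcal/mol, that span's farthest reach from its median; the margin is on the shift between the two levels alone, not on how accurate either level is. On this step: -58.5 kcal/mol less 5.2 kcal/mol gives -63.7 kcal/mol, against -62.4 kcal/mol at B3LYP-D3(BJ)/def2-SVP, a gap of 1.3 kcal/mol, inside the margin; since the margin is the span's longer side, a step beyond the end nearer the median can still lie inside it.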